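`C[C:2](C)=[C:3]=O.C1C[CH:4]=[CH:5]1`

Two new bonds have to be made, C2-C4 and C3-C5, and nothing is broken outright. The partners are the ketene `C[C:2](C)=[C:3]=O` and the cyclic alkene `C1C[CH:4]=[CH:5]1`. In the ketene, C2 carries two methyl groups and is joined by a double bond to C3, which in turn is doubly bonded to oxygen. In the alkene, C4 and C5 are the two doubly bonded carbons of a four-membered ring. The product is `C[C:2]1(C)[C:3](=O)[C@H:5]2CC[C@@H:4]12`. In it the four labelled carbons make up a new four-membered ring that shares the C5-C4 edge with the ring already present, and the carbonyl group remains on C3. As drawn, C2-C3 drops to a single bond, and C5-C4 drops to a single bond as well.

The drawings leave several things open. Do the two new bonds close at one pace, or one after the other? Where on the path does the transition state lie? How high is the barrier?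

Two conventions are needed to follow the path. For the progress of a bond, bond orders are Wiberg bond orders in the IAO basis. For the energies, barriers are counted from the complex of the two partners; unless something else is named they are given in electronic energy, in the gas phase, at B3LYP-D3(BJ)/def2-SVP.

The path is followed from the reactant end, and the quantities to watch are the two carbon-carbon distances between the partners, one from the carbonyl carbon C3 and one from the dimethyl-substituted carbon C2. In the calculation, at 1% of the stretch of the path in which the bonds change the electronic energy at B3LYP-D3(BJ)/def2-SVP in the gas phase is 16.9 kcal/mol above the complex of the two partners, with C2-C4 at 3.01 Å (bond order 0.01), C3-C5 at 2.41 Å (0.09).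

The next thing to locate is the top of the energy profile. On the computed path, the transition state lies at 30% of the stretch of the path in which the bonds change. Its height is a barrier in electronic energy above the complex of the two partners at B3LYP-D3(BJ)/def2-SVP in the gas phase that comes to 30.3 kcal/mol. A single-point energy on the same geometries yields a barrier in electronic energy above the complex of the two partners at ωB97M-V/def2-TZVP//B3LYP-D3(BJ)/def2-SVP in the gas phase that comes to 34.1 kcal/mol.

Beyond the saddle point the attention stays on the same two contacts, now on the product side of the profile. What remains to be seen is how each distance and each bond order stands there, and where the energy lies relative to the starting complex. According to the calculation, at 74% of the stretch of the path in which the bonds change the electronic energy at B3LYP-D3(BJ)/def2-SVP in the gas phase is 18.4 kcal/mol above the complex of the two partners, with C2-C4 at 2.28 Å (bond order 0.60), C3-C5 at 1.53 Å (0.93).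

The question of pace remains, and it has two parts: whether a separate stage appears on the way, and which new bond changes ahead of the other. On the matter of stages, the path has a single stage. As for the sequence of the two ring-closing bonds, along the path C2-C4 lags behind C3-C5.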